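The forecaster in this case could see the structures and the list of bonds that change, together with the level and the medium of the calculation. It could see no energy, no length and no bond order. The step as drawn is `FC(F)[C:5]#[N+:8][S-:6].C[C:3](C)=[CH:9]c1ncco1>>C[C:3]1(C)[S:6][N:8]=[C:5](C(F)F)[C@H:9]1c1ncco1`. As drawn, from left to right, this step is a 1,3-dipolar cycloaddition of a nitrile sulfide to an alkene. Partner A is `FC(F)[C:5]#[N+:8][S-:6]`, which bears C5, S6 and N8, and partner B is `C[C:3](C)=[CH:9]c1ncco1`, which bears C3 and C9.

What the drawing offers can be read atom by atom. In partner A, C5 carries the difluoromethyl group and is triply bonded to N8, and the formal charges sit on N8, positive, and on S6, negative. In partner B, C3 carries two methyl groups, C9 carries a hydrogen and the oxazolyl ring, and a double bond joins the two. The product contains a new five-membered ring. Read around, that ring runs from C3 through S6, N8, C5 and C9 and back to C3. The new bonds are C5-C9 and S6-C3, and no bond breaks. C9-C3 drops to a single bond, while C5-N8, a triple bond in partner A, is a double bond in the product.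

From these structures the forecaster reasoned that two sigma bonds would form with no bond cleaved, so the forward step should be strongly downhill. It expected an early transition state on the reactant side. It also expected little geometric progress at the saddle point. The forecaster judged the dipole intrinsically reactive. It expected the oxazolyl ring on C9 to add little to the barrier, since conjugation with that ring should be lost only late. For the lengths, the forecaster reasoned that C5 should be a good acceptor end of the dipole. It expected C5-C9 to be considerably advanced at the saddle point. The forecaster argued that sulfur is large, soft and weakly bound in the dipole. It expected the two methyl groups on C3 to slow the approach of S6, so S6-C3 should still be long at the saddle point.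

The calculation can now be taken point by point. The optimised saddle point has a single imaginary frequency of 364i cm-1, and along the path the bonds change in one stage. Its geometry comes next, beginning at the carbon end of the dipole, where the structure has C5-C9 at 2.19 Å at the transition state. The forecast of 2.25 Å for C5-C9 came out 0.06 Å too long, which counts as a hit. At the sulfur end the structure has S6-C3 at 2.75 Å. The forecast of 2.60 Å for S6-C3 came out 0.15 Å too short, which counts as a hit. For comparison, the path finishes with C5-C9 at 1.52 Å at the product end of the path and S6-C3 at 1.88 Å. The motion at the saddle point can be divided between the same pair of bonds. C5-C9 makes up 71% of the stretching of the two forming bonds in the imaginary mode, and S6-C3 makes up 29% of the stretching of the two forming bonds in the imaginary mode.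

The frontier orbitals of the separate partners can be set side by side. Partner A has the HOMO of partner A at -6.7 eV at B3LYP-D3(BJ)/def2-SVP and the LUMO of partner A at -1.5 eV at B3LYP-D3(BJ)/def2-SVP. Partner B has the HOMO of partner B at -6.0 eV at B3LYP-D3(BJ)/def2-SVP and the LUMO of partner B at -1.1 eV at B3LYP-D3(BJ)/def2-SVP. The gap from the HOMO of partner B to the LUMO of partner A at B3LYP-D3(BJ)/def2-SVP, 4.6 eV, is smaller than the gap from the HOMO of partner A to the LUMO of partner B at B3LYP-D3(BJ)/def2-SVP, 5.6 eV.

The question of cost follows. Unless something else is named, an energy here is an electronic energy at ωB97M-V/def2-TZVP on geometries from B3LYP-D3(BJ)/def2-SVP in the gas phase, and a barrier is counted from the separated molecules. Reshaping the partners for the saddle point has its price on each side: the electronic distortion energy of partner A at B3LYP-D3(BJ)/def2-SVP in the gas phase, 17.0 kcal/mol, is larger than that of partner B, 10.0 kcal/mol. Against this stands an electronic interaction energy of -23.6 kcal/mol between the two distorted partners at the transition state at B3LYP-D3(BJ)/def2-SVP in the gas phase. Across the whole step the calculation places a -55.8 kcal/mol reaction energy in electronic energy between the separate, relaxed molecules of the two sides at ωB97M-V/def2-TZVP//B3LYP-D3(BJ)/def2-SVP in the gas phase. For the barrier itself, with the saddle point and the minima on both sides kept as optimised at B3LYP-D3(BJ)/def2-SVP, the barrier in electronic energy above the separated molecules in the gas phase comes to 3.3 kcal/mol at B3LYP-D3(BJ)/def2-SVP, 7.1 kcal/mol at B3LYP-D3(BJ)/def2-TZVP, 9.5 kcal/mol at M06-2X/def2-TZVP, 6.1 kcal/mol at PBE0-D3(BJ)/def2-TZVP and 7.6 kcal/mol at ωB97M-V/def2-TZVP. The blind forecast of 11.0 kcal/mol for the barrier in electronic energy above the separated molecules at ωB97M-V/def2-TZVP//B3LYP-D3(BJ)/def2-SVP in the gas phase came out 3.4 kcal/mol too high.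

The remaining question is how far the reorganisation has gone at the saddle point. By bond order is meant the Wiberg bond order in the IAO basis, by charge the IAO charge, at B3LYP-D3(BJ)/def2-SVP. Partner A has taken up 0.03 e of charge at the transition state, while partner B has given up 0.03 e of charge at the transition state. The forming bonds show C5-C9 with a bond order of 0.30 at the transition state and S6-C3 with a bond order of 0.27. Among the bonds drawn as multiple, the structure has C5-N8 with a bond order of 2.18 and C9-C3 with a bond order of 1.47. On the scale of bond order, C5-C9 has covered 31% of the way to its product bond order, and S6-C3 has covered 29% of the way to its product bond order. On average the two forming bonds stand at 30% of their change in bond order. The blind forecast that the transition state would be early holds: the transition state is early.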